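I start with what the forecaster could see: two drawn molecules, the list of bonds that change, the method, and the question. It saw no energy, no length, no charge from the calculation. I take the same view for a moment.

Partner A is `CC[N:7]=[N+:6]=[N-:9]`, which bears N6, N7 and N9, and partner B is `COC(=O)[C:3]#[C:1]C(F)(F)F`, which bears C1 and C3. The whole change is `CC[N:7]=[N+:6]=[N-:9].COC(=O)[C:3]#[C:1]C(F)(F)F>>CC[n:7]1[n:6][n:9][c:1](C(F)(F)F)[c:3]1C(=O)OC`. I read it off the drawing. N7 carries the ethyl group. N9 is the free end of the chain of three nitrogens. C3 carries the ester group, C1 the trifluoromethyl group. N7-C3 forms and N9-C1 forms, so a five-membered ring closes.

Now the reasoning behind the guesses. The forecaster reasoned that both groups on the alkyne pull electron density away, so the alkyne should accept it readily. It reasoned that N9 holds the larger part of the negative charge and should engage first, but it was mistaken about the charge: in an alkyl azide the substituted nitrogen, here N7, is the more negative end. The forecaster thought that the ester group polarises the triple bond, so that C1 would be the more electrophilic carbon. It mistakenly judged N7 the weaker nucleophile, though that is the azide's more nucleophilic end, and expected the ester group to shield C3. At the saddle point the contact from N9 to C1 was therefore expected to be distinctly shorter than the contact from N7 to C3. For the barrier, the forecaster argued that the chain of nitrogens would have to bend and the alkyne would have to distort, and that the two groups should bring the cost down through the acceptor orbital. For the position of the saddle point, the forecaster assumed moderate distortion of both partners and forming bonds still long. It guessed a central transition state.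

I turn to the geometry. I take the ethyl-bearing end to begin with. The optimised saddle point has N7-C3 at 2.18 Å at the transition state. The forecast of 2.35 Å for N7-C3 was 0.17 Å too long. Then the free end of the chain, where I find N9-C1 at 2.17 Å. On this second contact, the forecast of 2.15 Å for N9-C1 was 0.02 Å too short, which counts as a hit.

Next I need a height, and a convention for it: what follows is electronic energy at ωB97M-V/def2-TZVP on geometries from B3LYP-D3(BJ)/def2-SVP in the gas phase wherever nothing else is named, with each barrier counted from the complex of the two partners. The climb comes out as a barrier of 18.2 kcal/mol in electronic energy above the complex of the two partners at ωB97M-V/def2-TZVP//B3LYP-D3(BJ)/def2-SVP in the gas phase. Set against that number, the blind forecast of 18.0 kcal/mol for the barrier in electronic energy above the complex of the two partners at ωB97M-V/def2-TZVP//B3LYP-D3(BJ)/def2-SVP in the gas phase was 0.2 kcal/mol too low, which counts as a hit.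

One question is left: how far along is the bonding at the top? For that I need a definition: bond orders are Wiberg bond orders in the IAO basis and charges are IAO charges, at B3LYP-D3(BJ)/def2-SVP. I commit to one bond at a time. N7-C3 has made 22% of its change in bond order at the transition state. N9-C1 has made 21% of its change in bond order. As for where the saddle point lies on the path, the blind forecast that the transition state would be central does not hold: the saddle point is early.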